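`CC(C)[N:7]=[N+:3]=[N-:6].C[C:9]#[C:4]Br`

When the group on N7 of the azide changes, what else changes along with the barrier to the triazole? Let us draw the common part first. Every member pairs an azide with `CC#CBr`, as in `CC(C)[N:7]=[N+:3]=[N-:6].C[C:9]#[C:4]Br>>CC(C)[n:7]1[n:3][n:6][c:9](C)[c:4]1Br`. Two bonds form, N7-C4 and N6-C9, and the product, here `C[c:9]1[n:6][n:3][n:7](C(C)C)[c:4]1Br`, carries a ring of five atoms. The bromine stays on C4 and the methyl group on C9. Only the group on N7 varies, and it stands directly on an atom that takes up a new bond.

We sort the members by the atom that joins this group to N7. Five join through a carbon outside any ring: isopropyl, tert-butyl, methoxymethyl, allyl and (trimethylsilyl)methyl, as in `CC(C)[N:7]=[N+:3]=[N-:6]`. Five join through a phenyl ring: 4-(trifluoromethyl)phenyl, 4-fluorophenyl, 3-fluorophenyl, 2-chlorophenyl and 4-chlorophenyl, as in `[N-:6]=[N+:3]=[N:7]c1ccccc1Cl`. In the trimethylsilyl member, `C[Si](C)(C)[N:7]=[N+:3]=[N-:6]`, silicon stands on N7.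

How high is the climb to the transition state? Barriers are counted from the separated molecules; unless something else is named they are given in electronic energy, in the gas phase, at ωB97M-V/def2-TZVP//B3LYP-D3(BJ)/def2-SVP. We start with the phenyl rings, where the 2-chlorophenyl and 4-chlorophenyl members place one chlorine at two ring positions. Here the barrier in electronic energy above the separated molecules at ωB97M-V/def2-TZVP//B3LYP-D3(BJ)/def2-SVP in the gas phase for the 4-chlorophenyl member, 21.2 kcal/mol, is higher than that for the 2-chlorophenyl member, 19.0 kcal/mol. Two other members carry their group opposite the azide on the ring, and the barrier in electronic energy above the separated molecules at ωB97M-V/def2-TZVP//B3LYP-D3(BJ)/def2-SVP in the gas phase for the 4-(trifluoromethyl)phenyl member, 21.4 kcal/mol, and that for the 4-fluorophenyl member, 21.1 kcal/mol, are about the same. The remaining ring member comes in with a barrier for the 3-fluorophenyl member of 21.5 kcal/mol in electronic energy above the separated molecules at ωB97M-V/def2-TZVP//B3LYP-D3(BJ)/def2-SVP in the gas phase.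

Among the carbon-bound groups, the barrier in electronic energy above the separated molecules at ωB97M-V/def2-TZVP//B3LYP-D3(BJ)/def2-SVP in the gas phase for the allyl member, 20.2 kcal/mol, and that for the (trimethylsilyl)methyl member, 19.6 kcal/mol, are about the same. The isopropyl member has a barrier for the isopropyl member of 20.0 kcal/mol in electronic energy above the separated molecules at ωB97M-V/def2-TZVP//B3LYP-D3(BJ)/def2-SVP in the gas phase. Beside it we write a barrier for the tert-butyl member of 22.1 kcal/mol in electronic energy above the separated molecules at ωB97M-V/def2-TZVP//B3LYP-D3(BJ)/def2-SVP in the gas phase. Now we put silicon beside the methoxymethyl group: the barrier in electronic energy above the separated molecules at ωB97M-V/def2-TZVP//B3LYP-D3(BJ)/def2-SVP in the gas phase for the methoxymethyl member, 19.9 kcal/mol, is lower than that for the trimethylsilyl member, 23.2 kcal/mol. Over all eleven, the calculation spans a range of 4.2 kcal/mol between the lowest and the highest value of the barrier in electronic energy above the separated molecules at ωB97M-V/def2-TZVP//B3LYP-D3(BJ)/def2-SVP in the gas phase in the series.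

How far along are the new bonds at that point? By bond order is meant the Wiberg bond order in the IAO basis, at B3LYP-D3(BJ)/def2-SVP. The transition state is early in all eleven members. For two of them, the two forming bonds have made 20% of their change in bond order on average at the transition state of the (trimethylsilyl)methyl member, and the two forming bonds have made 23% of their change in bond order on average at the transition state of the trimethylsilyl member.

Bond lengths are the next thing to read. We line the members up in rising order of the length of N7-C4 at the transition state: the trimethylsilyl member, 2.16 Å, and the allyl member, 2.18 Å, and the isopropyl member, 2.18 Å, and the (trimethylsilyl)methyl member, 2.19 Å, and the methoxymethyl member, 2.19 Å, about the same; the 2-chlorophenyl member, 2.24 Å, and the tert-butyl member, 2.25 Å, and the 3-fluorophenyl member, 2.26 Å, and the 4-chlorophenyl member, 2.26 Å, and the 4-fluorophenyl member, 2.26 Å, and the 4-(trifluoromethyl)phenyl member, 2.27 Å, about the same. Does this distance go along with the barrier?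

Among the eleven members, in eighteen of the twenty-five pairs that differ in both, the lower barrier in electronic energy above the separated molecules at ωB97M-V/def2-TZVP//B3LYP-D3(BJ)/def2-SVP in the gas phase goes with the shorter N7-C4 distance at the transition state, in the other seven with the longer: the two do not go one way together; in nine further pairs the barrier differs though that distance does not.

The other new bond is N6-C9. The phenyl members have N6-C9 measuring 2.15 Å at the transition state of the 4-(trifluoromethyl)phenyl member, N6-C9 measuring 2.15 Å at the transition state of the 3-fluorophenyl member and N6-C9 measuring 2.16 Å at the transition state of the 4-chlorophenyl member. The ring members continue with N6-C9 measuring 2.17 Å at the transition state of the 4-fluorophenyl member and N6-C9 measuring 2.17 Å at the transition state of the 2-chlorophenyl member. For the carbon-bound groups we read N6-C9 measuring 2.25 Å at the transition state of the isopropyl member, N6-C9 measuring 2.25 Å at the transition state of the allyl member and N6-C9 measuring 2.25 Å at the transition state of the (trimethylsilyl)methyl member. Then come N6-C9 measuring 2.24 Å at the transition state of the methoxymethyl member and N6-C9 measuring 2.15 Å at the transition state of the tert-butyl member. The silicon-bound member shows N6-C9 measuring 2.20 Å at the transition state of the trimethylsilyl member. Does the N6-C9 distance go along with the barrier?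

Among the eleven members, in twenty-two of the twenty-seven pairs that differ in both, the lower barrier in electronic energy above the separated molecules at ωB97M-V/def2-TZVP//B3LYP-D3(BJ)/def2-SVP in the gas phase goes with the longer N6-C9 distance at the transition state, in the other five with the shorter; in seven further pairs the barrier differs though that distance does not.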